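`C/[CH:8]=[C:6](\C)N[CH:7]=[O:9]`

What does one methyl group on C7, in place of a hydrogen, do to a ring closure that makes C7 a bonding partner?

I start from the structures. The hydrogen member is `C/[CH:8]=[C:6](\C)N[CH:7]=[O:9]`. The methyl member is `C[C:7](N/[C:6](C)=[CH:8]/C)=[O:9]`. Nothing but the group on C7 is changed. I write out the step for the hydrogen member: `C/[CH:8]=[C:6](\C)N[CH:7]=[O:9]>>C[CH:8]1[O:9][CH:7]2N[C:6]21C`. C6-C7 forms. C8-O9 forms. C6-C8 drops to a single bond. C7-O9 drops to a single bond. The reacting atoms form a ring of four atoms at the transition state. The varied group stands directly on an atom that gets a new bond.

My questions are these. How high is each barrier? How far has each new bond come at the top? What charge sits on C7 there? Where does the step end?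

I need energies now, and one convention goes with them: unless something else is named, an energy here is an electronic energy at ωB97M-V/def2-TZVP on geometries from B3LYP-D3(BJ)/def2-SVP in the gas phase, and a barrier is counted from the minimum at the reactant end of the path. For the two barriers, the calculation finds that going from the hydrogen member to the methyl member lowers the barrier in electronic energy above the minimum at the reactant end of the path at ωB97M-V/def2-TZVP//B3LYP-D3(BJ)/def2-SVP in the gas phase by 1.1 kcal/mol, from 87.2 kcal/mol to 86.1 kcal/mol.

Now the transition states. I fix the terms: the charges are IAO charges and the bond orders are of Wiberg's kind, in the IAO basis, at B3LYP-D3(BJ)/def2-SVP. The group stands on C7. I take the new bond at C7 and ask how far it has come. In the computed bond orders, the share of its change in bond order that C6-C7 has made at the transition state of the hydrogen member, 63%, and the share of its change in bond order that C7-C6 has made at the transition state of the methyl member, 58%, are about the same. Next is the bond at the other side of the ring, where the share of its change in bond order that C8-O9 has made at the transition state of the hydrogen member, 38%, and that at the transition state of the methyl member, 39%, are about the same. Within one member, at the transition state of the hydrogen member, C6-C7 is further along than C8-O9. On the path as a whole, the transition state is central in both members.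

Then the charges, atom by atom. I begin at the atom that bears the group: the charge on C7 at the transition state of the methyl member, 0.43 e, is more positive than that at the transition state of the hydrogen member, 0.29 e. Its oxygen partner comes next: the charge on O9 at the transition state of the hydrogen member, -0.55 e, and that at the transition state of the methyl member, -0.56 e, are about the same. For the two alkene carbons, the charge on C6 at the transition state of the hydrogen member, -0.01 e, and that at the transition state of the methyl member, -0.02 e, are about the same, and the charge on C8 at the transition state of the hydrogen member, 0.09 e, and that at the transition state of the methyl member, 0.09 e, are about the same.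

That leaves the far end of the path, the bicyclic products `CC1OC2NC12C` and `CC1OC2(C)NC12C`. There the reaction energy in electronic energy between the minima at the two ends of the path at ωB97M-V/def2-TZVP//B3LYP-D3(BJ)/def2-SVP in the gas phase for the methyl member, 43.8 kcal/mol, is lower than that for the hydrogen member, 45.1 kcal/mol.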